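The bonds to be made and broken between the labelled atoms come straight off the drawn reaction, `C=CC[N+:9](=[CH2:2])[O-:1].C/[CH:3]=[CH:8]/C(F)(F)F>>C=CC[N:9]1[CH2:2][C@H:3](C)[C@@H:8](C(F)(F)F)[O:1]1`. As drawn, from left to right, this step is a 1,3-dipolar cycloaddition of a nitrone to an alkene. On the left stand two molecules. The nitrone carries an allyl group on N9, and N9 is double-bonded to the methylene carbon C2 and single-bonded to O1, with a formal plus charge on N9 and a formal minus charge on O1. The alkene has a trans double bond, C3-C8, with a methyl group on C3 and a trifluoromethyl group on C8. On the right stands one molecule, a saturated five-membered ring made up of N9, C2, C3, C8 and O1. Two bonds are new on the product side: C2-C3 joins the methylene end of the nitrone to the alkene carbon bearing the methyl group, and O1-C8 joins the oxygen to the carbon bearing the trifluoromethyl group. Gone are two of the double bonds of the left side: C2-N9 drops to a single bond, and C3-C8 drops to a single bond. The formal charges on N9 and O1 are gone as well. C3 and C8 are drawn as stereocentres in the product. Each reaction energy is taken between the separate, relaxed molecules of the two sides; only the level of the energy changes: the geometries are those of B3LYP-D3(BJ)/def2-SVP; all energies are electronic energies in the gas phase. This step's reaction energy reads -34.3 kcal/mol at M06-2X/def2-TZVP and -35.5 kcal/mol at ωB97M-V/def2-TZVP; the shift is -1.2 kcal/mol. In this class, with 482 steps counted, the same change of level shifts the reaction energy by -1.6 kcal/mol in the median, by -2.5 kcal/mol to -0.8 kcal/mol in eight of ten; this step is among those counted and lies inside that span. For a further step of this class, its reaction energy at M06-2X/def2-TZVP less 1.6 kcal/mol stands for the one at ωB97M-V/def2-TZVP, usually to within 0.9 kcal/mol (how far the span above reaches from its median); it is the shift's spread that the margin measures: how near either level comes to the true value is another matter. Worked on this step, -34.3 kcal/mol less 1.6 kcal/mol makes -35.9 kcal/mol, where ωB97M-V/def2-TZVP gives -35.5 kcal/mol; 0.4 kcal/mol apart, inside the margin.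

How often such an estimate holds was counted on some computed cases of the class; for further cases it may hold less often.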